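The question: what barrier, what lengths of the two forming bonds and what kind of transition state belong to the step `C=C[C:2](C(=O)OC)=[N+:5]=[N-:9].COCC[C:7]#[CH:8]>>C=C[C@:2]1(C(=O)OC)[N:5]=[N:9][C:7](CCOC)=[CH:8]1`?

The forecaster's first thought was that C2 should be the nucleophilic end of the dipole and that N9 should be its electrophilic end. The step drawn here, read from left to right, is a 1,3-dipolar cycloaddition of a diazo compound to an alkyne. Partner A is `C=C[C:2](=[N+:5]=[N-:9])C(=O)OC`, which bears C2, N5 and N9, and partner B is `[CH:8]#[C:7]CCOC`, which bears C7 and C8.

The drawing can be read directly. In partner A, C2 carries a vinyl group and an ester group and stands in a double bond to N5, and N5 is bonded to N9. In partner B, a triple bond joins C7 and C8; C7 carries a methoxyethyl chain and C8 carries a hydrogen. Two bonds form, C2-C8 and N9-C7, so a ring of five atoms closes: C2, N5, N9, C7 and C8. In the product C2-N5 is drawn as a single bond and C8-C7 as a double bond, and C2 is bonded to the vinyl group, the ester group, N5 and C8.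

The forecaster reasoned that the ester group on C2 should spread out the charge of that carbon and should leave the dipole somewhat deactivated. It reasoned that the vinyl group should add further conjugation at C2. The forecaster judged the alkyne to be weakly activated, with an alkyl chain on one end and no strong electronic bias. The forecaster concluded that a weakly activated alkyne and an ester-stabilised dipole should both push the barrier upward. The forecaster expected the two forming bonds to differ at the transition state. C2-C8 should be the shorter of the two and N9-C7 should be the longer, because the forecaster thought the carbon terminus the better nucleophile and the terminal alkyne carbon the better acceptor. The forecaster concluded that both forming bonds would still stand beyond bonding distance at the transition state and that the alkyne would stay almost straight, so the transition state should lie early.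

Now to the calculation, one question at a time. What does the path look like? The path has a single stage, and its saddle point has a single imaginary frequency of 473i cm-1.

How far apart do the reacting ends stand at that point? The optimised structure has a C2-C8 distance of 2.22 Å at the transition state. The forecast of 2.20 Å for C2-C8 is 0.02 Å shorter than the calculated value and counts as a hit. The other forming bond comes out with an N9-C7 distance of 2.20 Å. The forecast of 2.50 Å for N9-C7 is 0.30 Å longer than the calculated value. The closed ring then has a C2-C8 distance of 1.51 Å at the product end of the path and an N9-C7 distance of 1.44 Å. The motion across the barrier involves both bonds: C2-C8 makes up 52% of the stretching of the two forming bonds in the imaginary mode, and N9-C7 makes up 48% of the stretching of the two forming bonds in the imaginary mode.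

How far have the bonds come? Bond orders answer this, and the bond orders are of Wiberg's kind, in the IAO basis and the charges are IAO charges, at B3LYP-D3(BJ)/def2-SVP. The forming bonds stand at a bond order of 0.30 for C2-C8 at the transition state and a bond order of 0.31 for N9-C7. Among the bonds drawn in the partners, the calculation has a bond order of 1.20 for C2-N5, a bond order of 2.49 for C8-C7 and a bond order of 2.27 for N5-N9. The forming pair comes with a synchronicity of 0.97 at the transition state. Measured against the product, C2-C8 has covered 30% of the way to its product bond order at the transition state, and N9-C7 has covered 29% of the way to its product bond order. On average the two forming bonds stand at 29% of their change in bond order. As for the position along the path, the blind forecast that the transition state would be early holds: the transition state is early.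

What about the frontier orbitals of the two molecules? Partner A has the HOMO of partner A at -6.1 eV at B3LYP-D3(BJ)/def2-SVP and the LUMO of partner A at -2.1 eV at B3LYP-D3(BJ)/def2-SVP. Partner B has the HOMO of partner B at -6.8 eV at B3LYP-D3(BJ)/def2-SVP and the LUMO of partner B at 0.9 eV at B3LYP-D3(BJ)/def2-SVP. Pairing them across the two molecules, the gap from the HOMO of partner B to the LUMO of partner A at B3LYP-D3(BJ)/def2-SVP, 4.7 eV, is smaller than the gap from the HOMO of partner A to the LUMO of partner B at B3LYP-D3(BJ)/def2-SVP, 7.0 eV. The charge on each molecule at the saddle point also belongs here: the calculation has a net charge of 0.02 e on partner A at the transition state and a net charge of -0.02 e on partner B at the transition state.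

That leaves the energy of the step. Unless something else is named, barriers are counted from the complex of the two partners and given in free energy (low modes after Grimme, 1 M), in the gas phase, at ωB97M-V/def2-TZVP//B3LYP-D3(BJ)/def2-SVP. What does it cost to bring each molecule into shape, and what comes back when they interact? The 22.6 kcal/mol of electronic energy to distort partner A, the 12.1 kcal/mol of electronic energy to distort partner B and the electronic interaction energy of -18.6 kcal/mol between them add up to the barrier of 16.1 kcal/mol in electronic energy above the separated molecules at B3LYP-D3(BJ)/def2-SVP in the gas phase. Of the two distortion costs, the electronic distortion energy of partner B at B3LYP-D3(BJ)/def2-SVP in the gas phase, 12.1 kcal/mol, is smaller than that of partner A, 22.6 kcal/mol. Over the whole step the calculation has a reaction energy that comes to -34.0 kcal/mol in free energy (low modes after Grimme, 1 M) between the minima at the two ends of the path at ωB97M-V/def2-TZVP//B3LYP-D3(BJ)/def2-SVP in the gas phase.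

The height asked for at the start comes out as a barrier of 25.9 kcal/mol in free energy (low modes after Grimme, 1 M) above the complex of the two partners at ωB97M-V/def2-TZVP//B3LYP-D3(BJ)/def2-SVP in the gas phase. The blind forecast of 27.0 kcal/mol for the barrier in free energy (low modes after Grimme, 1 M) above the complex of the two partners at ωB97M-V/def2-TZVP//B3LYP-D3(BJ)/def2-SVP in the gas phase lies 1.1 kcal/mol over the calculated value and counts as a hit.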